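`[H]/[N:3]=[NH+:8]/[C:14](O)=[C:9](/C)[N-:12]O>>C[C:9]1=[C:14](O)[NH:8][NH:3][N:12]1O` is the first reaction, and `C[C:6]1([C:4](N)=[O:1])N[N:15]1[NH2:5]>>[H]/[N:5]=[N:15]/N/[C:6](C)=[C:4](/N)[OH:1]` is the second reaction. Each arrow has one molecule on its left and one on its right, and the two reactions share no molecule.

The first reaction starts from an open chain, `[H]/[N:3]=[NH+:8]/[C:14](O)=[C:9](/C)[N-:12]O`. Read from one end, the chain runs N3, N8, C14, C9, N12. N3 bears one hydrogen and is drawn with a double bond to N8. N8 bears a hydrogen too and carries the formal positive charge. C14 bears a hydroxyl group and is joined to C9 by a double bond, and C9 bears a methyl group. N12 is the other end of the chain: it holds the formal negative charge and a hydroxyl group of its own.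

Counted off the drawing, the chain has seven bonds to hydrogen: three in the methyl group, one on each of N3 and N8, and one in each hydroxyl group.

One bond forms, and none breaks. N12-N3 forms between the two ends of the chain, and N3, N8, C14, C9 and N12 become a ring of five atoms. N3-N8 drops to a single bond. In the product `C[C:9]1=[C:14](O)[NH:8][NH:3][N:12]1O` the formal charges are gone. What is new is the ring, with the three nitrogen atoms N8, N3 and N12 in a row. The methyl group and the two hydroxyl groups stay where they were, C14 and C9 are still drawn with a double bond between them, and every hydrogen ends on the atom on which it started.

The level is ωB97M-V/def2-TZVP on geometries from B3LYP-D3(BJ)/def2-SVP in the gas phase throughout; each barrier is counted from the minimum at the reactant end of the path. Temperature 298.15 K; zero-point and thermal terms from a frequency calculation at B3LYP-D3(BJ)/def2-SVP. The first reaction's barrier in kcal/mol: electronic energy 23.7; with zero-point energy 22.8; enthalpy 22.2; free energy (harmonic, 1 atm) 23.8; free energy (low modes after Grimme, 1 M) 23.5.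

The second reaction starts from a ring, `C[C:6]1([C:4](N)=[O:1])N[N:15]1[NH2:5]`. The ring has three atoms: C6, N15 and an unlabelled nitrogen that bears one hydrogen. C6 bears a methyl group and an amide group, in which C4 is drawn with a double bond to O1 and a single bond to an amino group. N15 bears another amino group outside the ring. Its nitrogen is N5, and H5 is one of its two hydrogens.

The drawing has eight bonds to hydrogen: three in the methyl group, two in the amino group of the amide, one on the unlabelled ring nitrogen, and two on N5.

Two bonds break and one forms. C6-N15 breaks, which opens the three-membered ring. N5-H5 breaks and O1-H5 forms: the hydrogen leaves the amino nitrogen and ends on the amide oxygen. Three bonds change their drawn order. N15-N5 rises to a double bond, C4-C6 rises to a double bond, and C4-O1 drops to a single bond. At the saddle point the reacting atoms O1, C4, C6, N15, N5 and H5 form a ring of six atoms.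

The product `[H]/[N:5]=[N:15]/N/[C:6](C)=[C:4](/N)[OH:1]` is an open chain. N5, now with one hydrogen, is doubly bonded to N15; then comes the nitrogen that was in the ring, with its hydrogen; then C6 with its methyl group, doubly bonded to C4. C4 keeps its amino group and bears a new hydroxyl group made of O1 and the former H5. The carbonyl group and the three-membered ring are gone.

From electronic energy to free energy, the second reaction's barrier in kcal/mol reads 21.9 (electronic energy), 18.9 (zero-point energy added), 18.7 (enthalpy), 18.7 (free energy, harmonic, 1 atm), 18.8 (free energy, low modes after Grimme, 1 M). From 1 atm to 1 M neither free-energy barrier moves: in each reaction one species becomes one saddle point. Apart from the standard state, the last step moves the first reaction's barrier by about -0.4 and the second's by about +0.1 kcal/mol: the low modes' treatment after Grimme.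

Set side by side, one or more of the bonds that form or break in the second reaction end at a hydrogen atom, in the first reaction none does; both start from one molecule and end as one.

The drawings show other likenesses and other differences. Both molecules hold three carbon atoms, one of them in a methyl group. The first reaction's molecule has three nitrogen atoms and two oxygen atoms, the second reaction's has four nitrogen atoms and one oxygen atom. The first reaction turns a chain into a ring of five atoms; the second reaction turns a ring of three atoms into a chain. The first reaction's reactant is drawn with two formal charges and its product with none; in the second reaction neither side is drawn with a charge. The open-chain side of each has a nitrogen-nitrogen double bond at one end and a carbon-carbon double bond that bears a hydroxyl group and a methyl group.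

For the ring closure, in which every hydrogen keeps its place, -0.9 kcal/mol is the first reaction's zero-point step; the 5,257 reactions from one molecule with no hydrogen among the atoms whose bonds form or break have a median of -1.9, with the first tenth at -3.3 and the last at -0.8 kcal/mol: it lies between the two tenths. Where H5 passes from N5 to O1, -3.0 kcal/mol is the second reaction's zero-point step; the 320 reactions from one molecule, where a hydrogen goes from nitrogen to oxygen, have a median of -3.6, with the first tenth at -4.7 and the last at -2.2 kcal/mol: it lies between the two tenths.

Between the two, adding zero-point energy moves the second reaction's barrier by -3.0 and the first reaction's by -0.9 kcal/mol: the second reaction's step is the lower by 2.1 kcal/mol. Seven bonds to hydrogen were counted off the chain and eight off the three-membered ring, and the first reaction has seven modes above 2,500 cm-1 in the reactant and seven at the saddle point; the second has eight and seven; in both the first count equals the number of bonds to hydrogen atoms. In the second reaction N5-H5 breaks, and the modes above 2,500 cm-1 move the first reaction's barrier by -0.2 and the second's by -5.2 kcal/mol: the second reaction's part is the lower by 5.0 kcal/mol; all other modes together move the first's by -0.7 and the second's by +2.2 kcal/mol. As in 79 of 100 pairs of this kind, the reaction with a hydrogen among the atoms whose bonds form or break has the lower zero-point step. The modes above 2,500 cm-1 are the stretches of the bonds to hydrogen; in the second reaction the hydrogen whose bond breaks has no such stretch at the saddle point, and that stretch's zero-point energy comes off the barrier.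

With a ring closure on one side and a ring opening with a hydrogen transfer on the other, the first reaction's barrier is the higher in both: by 1.8 kcal/mol in electronic energy and by 4.7 kcal/mol in free energy (low modes after Grimme, 1 M), a gap wider by 2.9 kcal/mol.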